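`CC[C:9]#[N+:5][CH2-:1].Cl[C:3]#[CH:4]`

Both reactions start from the same molecule, `CC[C:9]#[N+:5][CH2-:1]`, a chain that runs from the methylene end C1 through N5 to C9, with an ethyl group on C9. Both also use a terminal alkyne as partner, with C3 joined to C4 by a triple bond and a hydrogen on C4. Drawn for the chloro member, the reaction is `CC[C:9]#[N+:5][CH2-:1].Cl[C:3]#[CH:4]>>CC[C:9]1=[N:5][CH2:1][CH:4]=[C:3]1Cl`. Two bonds form, C9-C3 and C1-C4, and C3-C4 and C9-N5 each drop to a double bond. The products, `CC[C:9]1=[N:5][CH2:1][CH:4]=[C:3]1Cl` and `CC[C:3]1=[CH:4][CH2:1][N:5]=[C:9]1CC`, each hold a five-membered ring. The change lies in one group on the alkyne: chlorine on C3 in `[CH:4]#[C:3]Cl`, an ethyl group on C3 in `[CH:4]#[C:3]CC`. C3 gains a bond, C9-C3. The varied group sits directly on this reacting atom.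

What does this one replacement do to the barrier? What happens at the bond formed on C3, and at the bond formed at the other end of the alkyne? Where does each reaction end? What follows is electronic energy at ωB97M-V/def2-TZVP on geometries from B3LYP-D3(BJ)/def2-SVP in the gas phase, with each barrier counted from the separated molecules, wherever nothing else is named. In the calculation, going from the ethyl member to the chloro member lowers the barrier in electronic energy above the separated molecules at ωB97M-V/def2-TZVP//B3LYP-D3(BJ)/def2-SVP in the gas phase by 1.8 kcal/mol, from 8.5 kcal/mol to 6.7 kcal/mol.

Each transition state comes next. By bond order is meant the Wiberg bond order in the IAO basis, by charge the IAO charge, at B3LYP-D3(BJ)/def2-SVP. On the position along the path, the transition state is early in both members. The bond to the substituted carbon is the one to ask about, and then its partner: how does C9-C3 stand against C1-C4 in each member? At the transition state of the chloro member, C9-C3 and C1-C4 are about equally far along, and at the transition state of the ethyl member, C1-C4 and C9-C3 are about equally far along. Set side by side, the two members are about the same in the share of its change in bond order that C9-C3 has made, the share of its change in bond order that C1-C4 has made and the charge on C4, all at the transition state.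

C3, the atom that carries the varied group, is the next place to look, and in the computed structures the charge on C3 at the transition state of the ethyl member, -0.05 e, is more positive than that at the transition state of the chloro member, -0.12 e. The atoms that meet C3 and C4 are C9 and C1, respectively. The chloro member carries 0.05 e on C9 at the transition state of the chloro member and -0.27 e on C1. The ethyl member carries 0.03 e on C9 at the transition state of the ethyl member and -0.25 e on C1.

How does each ring product stand against its separated reactants? In the calculation, the reaction energy in electronic energy between the separate, relaxed molecules of the two sides at ωB97M-V/def2-TZVP//B3LYP-D3(BJ)/def2-SVP in the gas phase for the ethyl member, -96.4 kcal/mol, is higher than that for the chloro member, -104.7 kcal/mol. The calculation also supplies a second pair of barriers, and the barrier in electronic energy above the separated molecules at B3LYP-D3(BJ)/def2-SVP in the gas phase for the ethyl member, 6.1 kcal/mol, is higher than that for the chloro member, 3.9 kcal/mol.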